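Same diene in both reactions, two imines. As drawn: `C[C:1]([CH:8]=[CH2:2])=[CH2:5].C/[N:7]=[CH:6]/c1ccncc1>>C[C:1]1=[CH:8][CH2:2][N:7](C)[C@@H:6](c2ccncc2)[CH2:5]1`. The diene `[CH2:2]=[CH:8][C:1](=[CH2:5])C` carries a methyl on C1, and its two ends are C2 and C5. The imine here has a methyl on N7 and a 4-pyridyl group on C6. Its partner in this comparison, the imine `C/[N:7]=[CH:6]/C1OCCO1`, has a 1,3-dioxolan-2-yl group on C6 instead. That is the one change, and it sits directly on an atom that gains a bond. C5-C6 forms at the changed atom and C2-N7 forms at the imine nitrogen, next door. The product ring has six atoms. In it C1-C8 rises to a double bond, and C1-C5, C2-C8 and C6-N7 drop to single bonds.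

The forecaster pictured a diene giving up electron density and an imine taking it up. It reasoned that the ring nitrogen of the 4-pyridyl group would make that group strongly electron-poor. That group should also absorb developing negative charge through conjugation with the imine. The forecaster assumed that this conjugation would settle the starting imine as well, but it judged that the transition state would gain more. The 1,3-dioxolan-2-yl group would withdraw inductively and offer no conjugation. The forecaster concluded that the 4-pyridyl member would have the lower barrier by a definite gap.

The setting, unless another is named: electronic energy, ωB97M-V/def2-TZVP//B3LYP-D3(BJ)/def2-SVP, the gas phase, with a barrier measured from the separated molecules. The blind forecast that the 4-pyridyl member would have the lower barrier holds: the barrier in electronic energy above the separated molecules at ωB97M-V/def2-TZVP//B3LYP-D3(BJ)/def2-SVP in the gas phase for the 4-pyridyl member, 23.4 kcal/mol, is lower than that for the 1,3-dioxolan-2-yl member, 25.2 kcal/mol. On the size of the effect, the barrier in electronic energy above the separated molecules at ωB97M-V/def2-TZVP//B3LYP-D3(BJ)/def2-SVP in the gas phase of the 4-pyridyl member lies 1.8 kcal/mol below that of the 1,3-dioxolan-2-yl member. The blind forecast of 3.0 kcal/mol for the gap by which the 4-pyridyl member would lie below the other, both barriers taken in electronic energy above the separated molecules at ωB97M-V/def2-TZVP//B3LYP-D3(BJ)/def2-SVP in the gas phase, came out 1.2 kcal/mol too large, which counts as a hit.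

Now the two saddle points, both endo, each with its reacting atoms in a ring of six. For everything on bonds and charges, the bond orders are of Wiberg's kind, in the IAO basis and the charges are IAO charges, at B3LYP-D3(BJ)/def2-SVP. C5-C6 is the bond to ask about at the changed atom. At the transition state of the 4-pyridyl member, C5-C6 is less advanced than C2-N7. On how evenly the forming bonds change, the synchronicity at the transition state of the 4-pyridyl member, 0.74, is smaller than that at the transition state of the 1,3-dioxolan-2-yl member, 0.92. The two members are about the same in the mean share of their change in bond order that the two forming bonds have made, the charge on C5, the charge on C2 and the charge on C6, all at the transition state.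

As for where the step ends, the reaction energy in electronic energy between the separate, relaxed molecules of the two sides at ωB97M-V/def2-TZVP//B3LYP-D3(BJ)/def2-SVP in the gas phase for the 4-pyridyl member, -33.4 kcal/mol, is higher than that for the 1,3-dioxolan-2-yl member, -35.6 kcal/mol. One look back at the barriers: the barrier in electronic energy above the separated molecules at B3LYP-D3(BJ)/def2-SVP in the gas phase for the 1,3-dioxolan-2-yl member, 17.0 kcal/mol, and that for the 4-pyridyl member, 17.0 kcal/mol, are about the same.

That leaves the imine nitrogen, right beside the changed atom. The charge on N7 at the transition state of the 4-pyridyl member, -0.24 e, is more positive than that at the transition state of the 1,3-dioxolan-2-yl member, -0.30 e. Does the charge on N7 go along with the barrier here?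

In this pair the lower barrier in electronic energy above the separated molecules at ωB97M-V/def2-TZVP//B3LYP-D3(BJ)/def2-SVP in the gas phase goes with the less negative charge on N7 at the transition state.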